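Question: for the ring opening `C[c:6]1[c:2](N)[n:8][cH:5][n:7]1O>>C/[C:6]([C:2](N)=[N+:8]=[CH-:5])=[N:7]\O`, how high is the barrier at each of three levels of theory, and by how much does the number move when the level changes?

One bond has to be broken and none has to be made: N7-C5 breaks. N7 carries the hydroxyl group and is joined in the reactant `C[c:6]1[c:2](N)[n:8][cH:5][n:7]1O` both to C5 and to C6, the carbon that bears the methyl group. C5 is the ring carbon with a hydrogen, and it lies between N7 and N8. Once it is cut from N7 it hangs on N8 alone, so the ring is open. In the product `C/[C:6]([C:2](N)=[N+:8]=[CH-:5])=[N:7]\O` it is drawn with a formal negative charge, next to a formal positive charge on N8. On the other side of the cut, N7-C6 rises to a double bond, which leaves an oxime unit on C6. C2 keeps its amino group throughout. At the saddle point the reacting atoms form a ring of five atoms.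

The saddle point and the minima on both sides of it were optimised at B3LYP-D3(BJ)/def2-SVP; the other two levels are single points on those geometries. What does it cost to open the ring? For the convention, barriers are counted from the minimum at the reactant end of the path; unless something else is named they are given in electronic energy, in the gas phase, at B3LYP-D3(BJ)/def2-SVP. For the geometry's own level the calculation gives a barrier of 54.2 kcal/mol in electronic energy above the minimum at the reactant end of the path at B3LYP-D3(BJ)/def2-SVP in the gas phase. What do the other two levels make of the same climb? The calculation then gives a barrier of 60.3 kcal/mol in electronic energy above the minimum at the reactant end of the path at M06-2X/def2-TZVP//B3LYP-D3(BJ)/def2-SVP in the gas phase. The third value it gives is a barrier of 58.6 kcal/mol in electronic energy above the minimum at the reactant end of the path at ωB97M-V/def2-TZVP//B3LYP-D3(BJ)/def2-SVP in the gas phase.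

How does the open-chain product stand against the reactant? The calculation gives a reaction energy in electronic energy between the minima at the two ends of the path at B3LYP-D3(BJ)/def2-SVP in the gas phase that comes to 50.5 kcal/mol. Next it gives a reaction energy in electronic energy between the minima at the two ends of the path at M06-2X/def2-TZVP//B3LYP-D3(BJ)/def2-SVP in the gas phase that comes to 55.1 kcal/mol. The third level yields a reaction energy in electronic energy between the minima at the two ends of the path at ωB97M-V/def2-TZVP//B3LYP-D3(BJ)/def2-SVP in the gas phase that comes to 55.2 kcal/mol.

There remain the shifts of the barrier against the geometry's own level, in the same order of levels. According to the calculation, going from B3LYP-D3(BJ)/def2-SVP to M06-2X/def2-TZVP//B3LYP-D3(BJ)/def2-SVP, in electronic energy in the gas phase, raises the barrier, counted from the minimum at the reactant end of the path, by 6.1 kcal/mol. Likewise, going from B3LYP-D3(BJ)/def2-SVP to ωB97M-V/def2-TZVP//B3LYP-D3(BJ)/def2-SVP, in electronic energy in the gas phase, raises the barrier, counted from the minimum at the reactant end of the path, by 4.4 kcal/mol.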